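`N#C[C:10]1=[C:6](C#N)[C@@:8]2(C=O)[CH:9]=[CH:2][C@@H:1]1[CH2:7][CH2:4]2`

The bonds to be broken are C8-C4 and C1-C7 of the reaction `N#C[C:10]1=[C:6](C#N)[C@@:8]2(C=O)[CH:9]=[CH:2][C@@H:1]1[CH2:7][CH2:4]2>>N#C[c:10]1[c:6](C#N)[c:8](C=O)[cH:9][cH:2][cH:1]1.[CH2:7]=[CH2:4]`. As drawn, from left to right, this step is a retro-Diels-Alder loss of an alkene from a bicyclooctadiene to an arene. The reactant has two bridgehead carbons, C8 and C1, linked by three bridges of two carbons each: C6 and C10, C9 and C2, C4 and C7. C8 bears a formyl group and is bonded to C6, C9 and C4. C1 bears a hydrogen and is bonded to C10, C2 and C7. C6 and C10 each carry a cyano group and share the double bond C6-C10. C9 and C2 each carry a hydrogen and share the double bond C2-C9. C4 and C7 are methylene carbons joined by a single bond. They leave as ethene, in which C7-C4 rises to a double bond. The six carbons C10, C6, C8, C9, C2 and C1 make up the benzene ring of the second product, in which C8-C6, C8-C9, C10-C1 and C1-C2 gain double-bond character. Every barrier is taken from the reactant at its lowest located minimum; no structure was relaxed in a solvent model: each such model acts on the gas-phase geometries as they are; one level serves throughout, B3LYP-D3(BJ)/def2-SVP, and the energies are electronic. For this step the calculation gives a barrier of 26.5 kcal/mol in the gas phase and of 26.0 kcal/mol in a conductor-like polarizable continuum model of toluene: a change of -0.5 kcal/mol. With 158 steps of this class counted, the barrier shifts by a median of -0.4 kcal/mol, in eight of ten steps by -0.6 kcal/mol to -0.1 kcal/mol; this step belongs to those counted and lies within that span. Turning to a further step of this class, take 0.4 kcal/mol off the value in the gas phase, and the result estimates that step's barrier in the conductor-like model of toluene; that estimate has a margin of 0.3 kcal/mol, the farthest that the span runs from its median; the margin tells how well the one medium's barrier can stand in for the other's, nothing on the continuum model's accuracy; the margin of this class is larger than half of its median shift (0.3 kcal/mol against 0.4 kcal/mol): in eight of ten counted steps the barrier shifts the same way, by -0.6 kcal/mol at one end and -0.1 kcal/mol at the other. This step's barrier by the rule is 26.5 kcal/mol less 0.4 kcal/mol, which is 26.1 kcal/mol; the barrier computed in the conductor-like model of toluene is 26.0 kcal/mol; the two lie 0.1 kcal/mol apart, inside the margin; with nothing taken off the gap would be 0.5 kcal/mol. With the geometries unchanged, a better level, ωB97M-V/def2-TZVP, gives this step a gas-phase barrier of 33.5 kcal/mol.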